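`Cc1ccsc1-c1sc([CH:5]=[O:1])cc1C.[RuH:6]<-1<-2<-3<-4<-56(<-[NH2:4]CC[N]6S(C)(=O)=O)<-[cH]6[cH]1[cH]5[cH]4[cH]3[cH]26`

A: On both sides of the step the pair of linked thiophene rings keeps its methyl groups, and Ru6 keeps its ring ligand and the sulfonyl nitrogen.
B: Then show me what does change.
A: Here are the thiophene aldehyde and the ruthenium hydride complex: `Cc1ccsc1-c1sc([CH:5]=[O:1])cc1C.[RuH:6]<-1<-2<-3<-4<-56(<-[NH2:4]CC[N]6S(C)(=O)=O)<-[cH]6[cH]1[cH]5[cH]4[cH]3[cH]26>>Cc1ccsc1-c1sc([CH2:5][OH:1])cc1C.[Ru:6]<-1<-2<-3<-4<-56(<-[cH]7[cH]1[cH]2[cH]3[cH]5[cH]74)[N](CC[NH:4]6)S(=O)(C)=O`. In kind, the step is a transfer of two hydrogens, one from ruthenium and one from nitrogen, to a carbonyl group.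
B: What sits on the metal?
A: The ligands on Ru6 at the start include benzene and a mesylated ethylenediamine. Ru6 also carries H6, and N4 is an amine nitrogen held on Ru6, with H4 among its hydrogens.
B: And on the receiving side?
A: C5 is the aldehyde carbon on a thiophene ring, and O1 is its oxygen.
B: Which atoms move?
A: As drawn, C5-H6 and O1-H4 form, and Ru6-H6 and N4-H4 break. The aldehyde becomes a primary alcohol, and the metal is left with an amido nitrogen at N4. The origin of both geometries and energies is OrbMol v2, a neural network potential.
B: The drawing leaves some questions open, then. Do the partners stay in one assembly?
A: The two molecules form a single complex at the start and at the end.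
B: How do they lie against each other?
A: The aromatic ring on C5 points away from the ring ligand of Ru6, and the opposite arrangement was not computed.
B: Do both hydrogens leave in one stage?
A: A stop on the way, at an ion pair in which only the hydride has moved, is not ruled out by this method, and it would mean a second saddle point.
B: What is the shape before the step and after the step?
A: No bond lengths are given for the start and the end, as too few were checked.
B: And at the saddle point?
A: At the transition state the hydride lies nearer to carbon than to the metal but still bridges both, and the proton is on the move. Forming bonds first: C5-H6 reads 1.22 Å in the transition structure, and O1-H4 comes to 1.30 Å in the transition state. Breaking bonds next: at the saddle point Ru6-H6 is 1.88 Å, and N4-H4 is 1.20 Å at the saddle point. Now the frame: at the transition state O1-C5 stands at 1.33 Å, and at the saddle point Ru6-N4 is 2.08 Å. Last, the line of each transfer: the angle Ru6-H6-C5 is 149° at the transition state, and the angle N4-H4-O1 measures 165° at the saddle point.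
B: On to the energies.
A: OrbMol v2 imitates ωB97M-V/def2-TZVPD; a small network taught at that level on similar steps corrected the electronic energies. Electronic energies hold no zero-point energy, and a hydrogen moves in this step. Values are gas-phase electronic energy, counted from the starting form. The step has an activation barrier of 21.3 kcal/mol. One arrangement and conformer of the partners was followed, and a lower one may exist. The step ends 3.7 kcal/mol above its start, and that end form faces a return barrier of 17.6 kcal/mol.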